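`CCC[C@:3]1(C)[CH2:4][O:2][C:9]1=O`

The bonds at stake are C3-C4, O2-C9, C3-C9 and C4-O2, in the reaction `CCC[C@:3]1(C)[CH2:4][O:2][C:9]1=O>>CCC[C:3](C)=[C:9]=O.[CH2:4]=[O:2]`. The step drawn here, read from left to right, is a [2+2] cycloreversion of a beta-lactone to a ketene and a carbonyl compound.

The reactant, `CCC[C@:3]1(C)[CH2:4][O:2][C:9]1=O`, holds a ring of four atoms: C3, C4, O2 and C9, joined in that order, with C9 bonded back to C3. C9 is the carbonyl carbon of the ring ester group. It carries a doubly bonded oxygen outside the ring and no hydrogen. O2 is the ring oxygen of that ester group, bonded to C9 on one side and to C4 on the other. C4 is a methylene carbon, with two hydrogens and no other substituent. C3 carries no hydrogen: its four bonds go to C4, to C9, to a methyl group and to a straight propyl group. It is drawn with a defined configuration, and it is the one stereocentre of the molecule. The alkyl groups of the reactant therefore all sit on C3, next to the carbonyl carbon, while the ring oxygen has the unsubstituted C4 as its neighbour.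

Two bonds of the ring break, C3-C4 and O2-C9, and these two share no atom. The other two ring bonds stay in place. C3-C9 rises to a double bond, and C4-O2 rises to a double bond. Each product thus takes two of the ring atoms. C3 and C9 leave with the carbonyl oxygen, the methyl group and the propyl group as the ketene `CCC[C:3](C)=[C:9]=O`, in which C9 stands between a doubly bonded C3 and its doubly bonded oxygen. The stereocentre is gone in this product, as C3 now has three neighbours. C4 and O2 leave as `C=O`, formaldehyde, which carries nothing on its carbon but the two hydrogens. No hydrogen shifts, no atom crosses from one fragment to the other, and no pair of atoms that stands apart in the reactant is joined in the products. One molecule stands on the left of the step and two on the right.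

A bond's progress is the share made of its change in Wiberg bond order from end to end of the path; the energies, electronic, in the gas phase, at B3LYP-D3(BJ)/def2-SVP, count from the minimum at the reactant end of the path. 59.0 kcal/mol up to the saddle point, +32.4 kcal/mol from end to end of the path. At the saddle point C3-C4 measures 2.16 Å (bond order 0.36) and O2-C9 measures 1.99 Å (bond order 0.29). There the two breaking bonds have come 69% of their way on the mean; in its class, 143 steps computed alike, the median is 62% and eight of ten lie between 55% and 68%: this step lies at the upper edge of that span, within a point of its end. Up to a reaction energy of +25.4 kcal/mol, their median, these steps make up the less uphill half, with saddle points at a median of 57%; the other half at 65%: in this class the bonds have come less far at the saddle points of the less uphill steps; this step is of the more uphill half. Three classes, computed alike and ordered by their median reaction energies, each with that median and, behind it, the median of how far the bonds have come at its saddle points: a 1,3-dipolar cycloaddition of a diazo compound to an alkyne, 233 steps: -44.0 kcal/mol, 27%; a loss of carbon dioxide from a beta-lactone ([2+2] cycloreversion to an alkene), 142 steps: -14.7 kcal/mol, 59%; this step's class, 143 steps: +25.4 kcal/mol, 62%. In this step's class the bonds have come within 7 points of the class's median in eight of ten or more of the steps: so much to allow for on a next step of the class; less far the less uphill that next step is.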